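`C[C:3](=O)[O:4]/[C:8](C)=[N:7]/C1CC1>>C[C:3](=O)[N:7](C1CC1)[C:8](C)=[O:4]`

`COC/[N:7]=[C:8](\C)[O:4][C:3](C)=O>>COC[N:7]([C:8](C)=[O:4])[C:3](C)=O`

The two reactions shown share their class: either one, taken from left to right as drawn, is a Mumm rearrangement.

Both reactions share one framework of atoms: C3 of an acetyl group, O4, N7, and C8 with its methyl group. On the left-hand side of each, O4 links C3 to C8, and C8 is joined to N7 by a double bond; N7 carries one further substituent. On the right-hand side of each, N7 has three single bonds, to C3, to C8 and to that substituent, and O4 is the carbonyl oxygen on C8. The right-hand side has N7-C3 as a new bond, and O4-C3 is lost. C8-O4 rises to a double bond, and C8-N7 drops to a single bond. The one group that is changed is the substituent on N7: a cyclopropyl group in the cyclopropyl member, a methoxymethyl group in the methoxymethyl member. It sits directly on N7, an atom whose bonds change, on the left-hand side and on the right-hand side alike. In the cyclopropyl member a ring carbon is the atom bonded to N7, and the rest of the ring lies beyond it. In the methoxymethyl member a methylene carbon is the atom bonded to N7, with the ether oxygen beyond it and then a methyl group.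

Either member's reaction energy is a difference between the reactant and the product, each at its lowest located minimum: right-hand side less left-hand side; the same structures, those optimised in the gas phase, are used in both media; the reaction energies compared are electronic ones, from the single level B3LYP-D3(BJ)/def2-SVP; a difference of 1.0 kcal/mol or less is too close to call; above that, the lower reaction energy is the more negative or less positive one.

The cyclopropyl member has a reaction energy of -14.8 kcal/mol in the gas phase, the methoxymethyl member one of -20.4 kcal/mol; the difference comes to 5.6 kcal/mol, and the lower value belongs to the methoxymethyl member.

The cyclopropyl member's reaction energy in a conductor-like polarizable continuum model of acetonitrile amounts to -15.5 kcal/mol, the methoxymethyl member's to -20.5 kcal/mol; the methoxymethyl member's reaction energy is the lower of the two, by 5.0 kcal/mol.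

Subtracting the cyclopropyl member's reaction energy from the methoxymethyl member's gives the energy of a formal exchange: the methoxymethyl member's reaction forwards, the cyclopropyl member's backwards.

On going from the gas phase to the conductor-like model of acetonitrile the reaction energy of the cyclopropyl member shifts by -0.7 kcal/mol, the one of the methoxymethyl member by -0.1 kcal/mol: the difference goes from -5.6 kcal/mol to -5.0 kcal/mol, a change of 0.6 kcal/mol.

In this class, where 136 pairs of 109 reactions are counted, by size, reaction energies shift by 0.9 kcal/mol in the median and differences change by 0.7 kcal/mol; eight in ten differences change by no more than 1.2 kcal/mol; a lower member can be named in the gas phase in 96 pairs: in the conductor-like model of acetonitrile the same member is lower in 92, the other in none, and the call is too close in 4; this pair was itself counted.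

If a further pair from the class is to be judged, the difference in the gas phase serves as the estimate in the conductor-like model of acetonitrile, to within 1.2 kcal/mol eight times out of ten; of the 96 ranked pairs the ranking survives in 92; the 0.7 kcal/mol of a difference compares with 0.9 kcal/mol for a reaction energy on its own: larger, though not double; the counts compare one setting with the other and give no verdict on the continuum model.

For this pair the rule is off by 0.6 kcal/mol, a miss within the 1.2 kcal/mol that covers eight pairs in ten; the methoxymethyl member stays the lower member, in the gas phase and in the conductor-like model of acetonitrile.

How often such an estimate holds was counted on some computed cases of the class; for further cases it may hold less often.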